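`C[C:2]1=[C:3](C(F)(F)F)[CH2:8][C:1](=[O:6])[CH2:9]1`

The bonds to be broken are C8-C1 and C9-C1, and the reaction that carries them is drawn as `C[C:2]1=[C:3](C(F)(F)F)[CH2:8][C:1](=[O:6])[CH2:9]1>>C[C:2]([C:3](C(F)(F)F)=[CH2:8])=[CH2:9].[C-:1]#[O+:6]`. The step drawn here, read from left to right, is a cheletropic loss of carbon monoxide from a cyclic ketone to a diene.

The reactant, `C[C:2]1=[C:3](C(F)(F)F)[CH2:8][C:1](=[O:6])[CH2:9]1`, is a ketone built on a five-membered carbon ring, and that ring holds one carbon-carbon double bond. C1 carries O6 as its carbonyl oxygen and has the two methylene carbons C8 and C9 as its carbon neighbours. C8 is bonded to C3, C9 is bonded to C2, and the ring double bond joins C2 and C3. C2 bears a methyl group and C3 bears a trifluoromethyl group. Two molecules stand on the product side. One is the open-chain diene `[CH2:9]=[C:2](C)[C:3](=[CH2:8])C(F)(F)F`. The other is carbon monoxide, `[C-:1]#[O+:6]`, drawn with a formal negative charge on C1 and a formal positive charge on O6. C8-C1 and C9-C1 are gone, and the product side has no bond between atoms that are unbonded in the reactant. C8-C3 rises to a double bond, C2-C9 rises to a double bond, and C3-C2 drops to a single bond. C1-O6, double in the ketone, is triple in carbon monoxide.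

The comparison is of electronic energies in the gas phase; the two levels differ in how the energy is computed, not in the structures: the geometries are those of B3LYP-D3(BJ)/def2-SVP; reaction energies are differences between the separate, relaxed molecules of the two sides. From B3LYP-D3(BJ)/def2-SVP to B3LYP-D3(BJ)/def2-TZVP this step's reaction energy goes from 32.1 kcal/mol to 25.7 kcal/mol: the reaction energy shifts by -6.4 kcal/mol. Over 454 counted steps of this class, the shift has its median at -6.3 kcal/mol; -6.9 kcal/mol to -5.6 kcal/mol holds eight of ten; this step is among those counted and lies inside that span. Given a further step of the class, its reaction energy at B3LYP-D3(BJ)/def2-SVP less 6.3 kcal/mol stands for the one at B3LYP-D3(BJ)/def2-TZVP, allowing 0.7 kcal/mol, that span's farthest reach from its median; what the margin covers is the shift's spread among the counted steps, not the error of either level. This step by the rule: 32.1 kcal/mol less 6.3 kcal/mol comes to 25.8 kcal/mol, where B3LYP-D3(BJ)/def2-TZVP gives 25.7 kcal/mol; the difference, 0.1 kcal/mol, is inside the margin.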